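Which bonds have to be made and broken, and between which labelled atoms? You can read them off the reaction as drawn: `CC[c:5]1o[cH:9][cH:8][cH:4]1.O=C[CH:2]=[CH2:3]>>CC[C@:5]12O[C@H:9]([CH:8]=[CH:4]1)[C@H:2](C=O)[CH2:3]2`. The step drawn here, read from left to right, is a Diels-Alder reaction.

Start with the left side. The first molecule is a furan, a ring of five atoms: four carbons and one oxygen. What do those atoms carry? C5 bears the ethyl group and is bonded to the ring oxygen. C9, the other carbon on that oxygen, bears a hydrogen, and C8 and C4 complete the ring, each with its own hydrogen. The second molecule is acrolein. C3 is its methylene end, and C2 bears a hydrogen and the aldehyde group.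

What has to be made? C5-C3 forms and C9-C2 forms: those are the two new bonds. Does anything break outright? Nothing does; the other four bonds change their order. Write the furan with its double bonds at C5-C4 and C8-C9. You then see that C5-C4 drops to a single bond, C8-C9 drops to a single bond, and C4-C8 rises to a double bond. In acrolein, C3-C2 drops to a single bond.

What is new in the product? It has a ring of six carbons, C5, C3, C2, C9, C8 and C4, and the oxygen now bridges C5 and C9. C5 bears the ethyl group, C9 keeps its hydrogen, C2 keeps the aldehyde group, and C3 is a methylene group between C5 and C2.

Gas phase, electronic energies, barriers from the separated molecules; the geometries come from B3LYP-D3(BJ)/def2-SVP. The barrier of this step: 21.4 kcal/mol at B3LYP/def2-SVP; 12.4 kcal/mol at B3LYP-D3(BJ)/def2-SVP; the move, -9.0 kcal/mol. That move has a median of -10.5 kcal/mol in its class (3,831 steps computed alike) and runs from -12.3 kcal/mol to -9.0 kcal/mol in eight of ten: this step lies at the upper edge of that span. Add the class's median to a barrier at B3LYP/def2-SVP: in eight of ten or more of these steps the sum lay within 1.8 kcal/mol of the barrier at B3LYP-D3(BJ)/def2-SVP; on a next step of the class allow for as much. This step's own sum, 10.9 kcal/mol, misses its barrier at B3LYP-D3(BJ)/def2-SVP by 1.5 kcal/mol: within the allowance.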